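Start with the ring of five atoms in which the bonds change, and read it off the reaction as drawn: `COC(=O)[C:3](C#N)=[N+:8]=[N-:2].C/[N:5]=[CH:7]/CC(F)(F)F>>COC(=O)[C@:3]1(C#N)[N:8]=[N:2][N:5](C)[C@@H:7]1CC(F)(F)F`. What do you see? On the left, C3 carries the ester group and the cyano group, and it is joined to N8, which is joined to N2, with a formal plus charge on N8 and a formal minus charge on N2. On the right, N5 bears a methyl group and is double-bonded to C7, which bears a hydrogen and a methylene group leading to the trifluoromethyl group. Now walk round the ring: C3, N8, N2, N5, C7, and back to C3. Two bonds form, C3-C7 and N2-N5. C3-N8 drops to a single bond. C7-N5 drops to a single bond. In the product as drawn, N8 and N2 are joined by a double bond, and C3 and C7 are both stereocentres.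

As drawn, from left to right, this step is a 1,3-dipolar cycloaddition of a diazo compound to an imine.

Now, what is the barrier of this step? One saddle point can carry several numbers, all of them correct. So what is open? How high does the saddle point stand, what does a change of level do to that height, and what does a continuum around the molecules do to it?

Before any number, you need the ground rules: unless the sentence names something else, read every energy as electronic energy at ωB97M-V/def2-TZVP on geometries from B3LYP-D3(BJ)/def2-SVP in the gas phase and every barrier as measured from the separated molecules. Then how high is it? The calculation arrives at a barrier of 26.6 kcal/mol in electronic energy above the separated molecules at ωB97M-V/def2-TZVP//B3LYP-D3(BJ)/def2-SVP in the gas phase.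

Now hold the geometries fixed and swap only the level. What comes out? On the geometries optimised at B3LYP-D3(BJ)/def2-SVP, the saddle point's and those of the minima on both sides, the barrier in electronic energy above the separated molecules in the gas phase comes to 21.5 kcal/mol at B3LYP-D3(BJ)/def2-SVP, 29.7 kcal/mol at B3LYP/6-31G(d), 18.8 kcal/mol at B3LYP-D3(BJ)/6-31G(d), 29.3 kcal/mol at M06-2X/def2-TZVP and 26.6 kcal/mol at ωB97M-V/def2-TZVP.

Line those up against the level the geometries came from. What is the shift in each case? Set against B3LYP-D3(BJ)/def2-SVP, B3LYP/6-31G(d)//B3LYP-D3(BJ)/def2-SVP raises the barrier, counted from the separated molecules, by 8.2 kcal/mol; both barriers are in electronic energy in the gas phase. Next, set against B3LYP-D3(BJ)/def2-SVP, B3LYP-D3(BJ)/6-31G(d)//B3LYP-D3(BJ)/def2-SVP lowers the barrier, counted from the separated molecules, by 2.7 kcal/mol; both barriers are in electronic energy in the gas phase. Then, set against B3LYP-D3(BJ)/def2-SVP, M06-2X/def2-TZVP//B3LYP-D3(BJ)/def2-SVP raises the barrier, counted from the separated molecules, by 7.8 kcal/mol; both barriers are in electronic energy in the gas phase.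

One more thing changes now: the medium. Two continuum models come in for each of two solvents. What happens with the first solvent? The barrier, counted from the separated molecules, rises by 3.1 kcal/mol on the way from the gas phase into a conductor-like polarizable continuum model of acetonitrile, at B3LYP-D3(BJ)/def2-SVP, in electronic energy, and the barrier, counted from the separated molecules, rises by 1.8 kcal/mol on the way from the gas phase into the SMD (solvation model based on density) continuum model of acetonitrile, at B3LYP-D3(BJ)/def2-SVP, in electronic energy. And with the second? The barrier, counted from the separated molecules, rises by 1.7 kcal/mol on the way from the gas phase into a conductor-like polarizable continuum model of toluene, at B3LYP-D3(BJ)/def2-SVP, in electronic energy, and the barrier, counted from the separated molecules, rises by 1.3 kcal/mol on the way from the gas phase into the SMD (solvation model based on density) continuum model of toluene, at B3LYP-D3(BJ)/def2-SVP, in electronic energy.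

Where does the step lead, then? It leads to the closed ring, and you can count its energy at two levels. The calculation finds a reaction energy of -6.8 kcal/mol in electronic energy between the minima at the two ends of the path at B3LYP-D3(BJ)/def2-SVP in the gas phase. The ring closure has a reaction energy of -10.6 kcal/mol in electronic energy between the minima at the two ends of the path at ωB97M-V/def2-TZVP//B3LYP-D3(BJ)/def2-SVP in the gas phase.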